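The forecaster thought at once of a five-membered ring closing in one go. Let us put the structures on the board before we retell the rest. For the names we use from here on, partner A is `COC(=O)[C:5](=[N+:8]=[N-:7])C(C)=O`, which bears C5, N7 and N8, and partner B is `[CH:9]1=[CH:2]C1`, which bears C2 and C9. In partner A, C5 carries an ester group and an acetyl group and is doubly bonded to N8, and N8 is bonded to the terminal nitrogen N7. Partner B is a three-membered ring with one double bond, C2-C9, and a methylene group bridging its two ends. The product is bicyclic: a new five-membered ring holding both nitrogens shares an edge with the three-membered ring that is kept. Reading the drawings, C5-C2 forms and N7-C9 forms. C5-N8 drops to a single bond, and C2-C9 drops to a single bond.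

Now the reasoning. The forecaster argued that the two carbonyl-bearing groups on the diazo carbon pull electron density out of partner A, so that it should act as the acceptor. The small ring was thought to be a willing donor, with a filled orbital that should sit high. The forecaster reasoned that the empty orbital of the acceptor has its largest weight on the diazo carbon (probably a mistake, since the terminal nitrogen is normally the electrophilic end of such a diazo compound), so on that premise the carbon-carbon contact should be the shorter of the two new contacts at the saddle point and the nitrogen-carbon contact should still be the longer. The forecaster also expected a strongly exergonic step, since two pi bonds would be traded for two sigma bonds and the small ring would relax. From that the forecaster inferred an early transition state, with both new bonds expected to be long. For the barrier, the forecaster reasoned that a cycloaddition of this kind would pay for ordering and distorting the partners, but that the good orbital match should keep the cost moderate.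

We turn to the optimised saddle point, where the reacting atoms form a ring of five atoms, and we start with geometry. On the carbon side the structure has C5-C2 at 2.28 Å at the transition state. The forecast of 2.25 Å for C5-C2 came out 0.03 Å too short, which counts as a hit. On the nitrogen side we find N7-C9 at 2.24 Å. For that second contact, the forecast of 2.55 Å for N7-C9 came out 0.31 Å too long. For scale, the finished ring has C5-C2 at 1.52 Å at the product end of the path and N7-C9 at 1.45 Å.

How far have the bonds come? A word on definitions: the bond orders are of Wiberg's kind, in the IAO basis and the charges are IAO charges, at B3LYP-D3(BJ)/def2-SVP. By that measure the bond order of C5-C2 at the transition state, 0.27, and that of N7-C9, 0.29, are about the same. The old multiple bonds are still there to see, with a C2-C9 bond order of 1.58 at the transition state and an N8-N7 bond order of 2.32. Counting progress, on average the two forming bonds stand at 28% of their change in bond order, and the two bonds give a synchronicity of 0.99 at the transition state. As to where the saddle point lies along the path, the blind forecast that the transition state would be early holds: the saddle point is early.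

What about charge passing between the two molecules? The analysis shows a net charge of 0.01 e on partner A at the transition state and a net charge of -0.01 e on partner B at the transition state. On the diazo carbon itself we go from C5 with a charge of -0.16 e at the reactant end of the path to C5 with a charge of -0.08 e at the transition state.

Only now the energies, and we fix the convention once: what follows is free energy (low modes after Grimme, 1 M) at ωB97M-V/def2-TZVP on geometries from B3LYP-D3(BJ)/def2-SVP in the gas phase wherever nothing else is named, with each barrier counted from the complex of the two partners. The step ends with a reaction energy in free energy (low modes after Grimme, 1 M) between the minima at the two ends of the path at ωB97M-V/def2-TZVP//B3LYP-D3(BJ)/def2-SVP in the gas phase that comes to -43.8 kcal/mol. A continuum around the molecules is worth a glance: going from the gas phase to the SMD (solvation model based on density) continuum model of acetonitrile at B3LYP-D3(BJ)/def2-SVP, in electronic energy, moves the barrier, counted from the separated molecules, by 0.8 kcal/mol, which counts as about the same. Among the other functionals on the same geometries we write down a 17.2 kcal/mol barrier in free energy (low modes after Grimme, 1 M) above the complex of the two partners at B3LYP-D3(BJ)/def2-SVP in the gas phase. Beside it goes a 22.5 kcal/mol barrier in free energy (low modes after Grimme, 1 M) above the complex of the two partners at ωB97X-D/def2-TZVP//B3LYP-D3(BJ)/def2-SVP in the gas phase. The value we keep on the board is a 20.5 kcal/mol barrier in free energy (low modes after Grimme, 1 M) above the complex of the two partners at ωB97M-V/def2-TZVP//B3LYP-D3(BJ)/def2-SVP in the gas phase. Against that number, the blind forecast of 16.0 kcal/mol for the barrier in free energy (low modes after Grimme, 1 M) above the complex of the two partners at ωB97M-V/def2-TZVP//B3LYP-D3(BJ)/def2-SVP in the gas phase came out 4.5 kcal/mol too low.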